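`NC(=O)[C:11](=[CH2:4])/[CH:3]=[CH:6]\[CH:10]=[CH:5]/[CH3:9]`

What sits at the reacting atoms? C4 is a methylene end, doubly bonded to C11, and C11 carries the carboxamide group. C9, at the far end of the chain, is a methyl carbon attached to C5. Between C11 and C5 run C3, C6 and C10. The step as drawn is `NC(=O)[C:11](=[CH2:4])/[CH:3]=[CH:6]\[CH:10]=[CH:5]/[CH3:9]>>NC(=O)/[C:11]([CH3:4])=[CH:3]/[CH:6]=[CH:10]\[CH:5]=[CH2:9]`. As drawn, from left to right, this step is a [1,7]-sigmatropic hydrogen shift.

Which bonds have to change? H9-C9 breaks and H9-C4 forms. Along the chain, C11-C4, C6-C3 and C5-C10 each drop to a single bond, while C3-C11, C10-C6 and C9-C5 each rise to a double bond.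

What could be foreseen from the drawing alone? The forecaster pictured the chain coiling into a helix that would bring C9 and C4 together from opposite faces. The forecaster reasoned that the coiled saddle point would have to make room for the carboxamide group and that this would put the barrier above an unsubstituted case. The forecaster reasoned that gaining a trisubstituted alkene conjugated to the amide would stabilise the product. It expected the new terminal vinyl and the retained cis geometry to cancel part of that gain. The net change should be a release of energy.

How high is the climb, and from which zero is it counted? What follows is electronic energy at ωB97M-V/def2-TZVP on geometries from B3LYP-D3(BJ)/def2-SVP in the gas phase wherever nothing else is named, with each barrier counted from the reactant at its lowest located minimum. The calculation finds a 25.4 kcal/mol barrier in electronic energy above the reactant at its lowest located minimum at ωB97M-V/def2-TZVP//B3LYP-D3(BJ)/def2-SVP in the gas phase. As to the height, the blind forecast of 27.0 kcal/mol for the barrier in electronic energy above the reactant at its lowest located minimum at ωB97M-V/def2-TZVP//B3LYP-D3(BJ)/def2-SVP in the gas phase came out 1.6 kcal/mol too high, which counts as a hit.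

Does that answer depend on the kind of energy quoted? Counting zero-point energy brings a 23.3 kcal/mol barrier in electronic energy with zero-point energy above the reactant at its lowest located minimum at ωB97M-V/def2-TZVP//B3LYP-D3(BJ)/def2-SVP in the gas phase. Enthalpy gives a 22.2 kcal/mol barrier in enthalpy above the reactant at its lowest located minimum at ωB97M-V/def2-TZVP//B3LYP-D3(BJ)/def2-SVP in the gas phase. Harmonic free energy comes to a 25.2 kcal/mol barrier in free energy (harmonic, 1 atm) above the reactant at its lowest located minimum at ωB97M-V/def2-TZVP//B3LYP-D3(BJ)/def2-SVP in the gas phase. The treatment of low modes yields a 24.5 kcal/mol barrier in free energy (low modes after Grimme, 1 atm) above the reactant at its lowest located minimum at ωB97M-V/def2-TZVP//B3LYP-D3(BJ)/def2-SVP in the gas phase. The standard state of a free energy for dissolved species is the reference concentration at which each of them is counted. With that reference, the harmonic treatment stands at a 25.2 kcal/mol barrier in free energy (harmonic, 1 M) above the reactant at its lowest located minimum at ωB97M-V/def2-TZVP//B3LYP-D3(BJ)/def2-SVP in the gas phase. The low-mode treatment stands at a 24.5 kcal/mol barrier in free energy (low modes after Grimme, 1 M) above the reactant at its lowest located minimum at ωB97M-V/def2-TZVP//B3LYP-D3(BJ)/def2-SVP in the gas phase.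

And what of the method itself, on unchanged geometries? With the saddle point and the minima on both sides kept as optimised at B3LYP-D3(BJ)/def2-SVP, the barrier in electronic energy above the reactant at its lowest located minimum in the gas phase comes to 18.1 kcal/mol at B3LYP-D3(BJ)/def2-SVP, 19.4 kcal/mol at B3LYP-D3(BJ)/6-31G(d), 23.1 kcal/mol at M06-2X/6-311+G(d,p), 23.0 kcal/mol at ωB97X-D/def2-TZVP and 25.4 kcal/mol at ωB97M-V/def2-TZVP. Going from B3LYP-D3(BJ)/def2-SVP to B3LYP-D3(BJ)/6-31G(d)//B3LYP-D3(BJ)/def2-SVP, in electronic energy in the gas phase, raises the barrier, counted from the reactant at its lowest located minimum, by 1.3 kcal/mol. Going from B3LYP-D3(BJ)/def2-SVP to M06-2X/6-311+G(d,p)//B3LYP-D3(BJ)/def2-SVP, in electronic energy in the gas phase, raises the barrier, counted from the reactant at its lowest located minimum, by 5.0 kcal/mol. Going from B3LYP-D3(BJ)/def2-SVP to ωB97X-D/def2-TZVP//B3LYP-D3(BJ)/def2-SVP, in electronic energy in the gas phase, raises the barrier, counted from the reactant at its lowest located minimum, by 4.9 kcal/mol.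

Does a surrounding continuum matter? Going from the gas phase to a conductor-like polarizable continuum model of toluene at B3LYP-D3(BJ)/def2-SVP, in electronic energy, moves the barrier, counted from the reactant at its lowest located minimum, by 0.1 kcal/mol, which counts as about the same, and going from the gas phase to the SMD (solvation model based on density) continuum model of toluene at B3LYP-D3(BJ)/def2-SVP, in electronic energy, moves the barrier, counted from the reactant at its lowest located minimum, by 0.2 kcal/mol, which counts as about the same. Going from the gas phase to a conductor-like polarizable continuum model of acetonitrile at B3LYP-D3(BJ)/def2-SVP, in electronic energy, moves the barrier, counted from the reactant at its lowest located minimum, by 0.2 kcal/mol, which counts as about the same, and going from the gas phase to the SMD (solvation model based on density) continuum model of acetonitrile at B3LYP-D3(BJ)/def2-SVP, in electronic energy, moves the barrier, counted from the reactant at its lowest located minimum, by 0.4 kcal/mol, which counts as about the same.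

Where does the step lead? The path ends with a reaction energy of 1.1 kcal/mol in electronic energy between the minima at the two ends of the path at ωB97M-V/def2-TZVP//B3LYP-D3(BJ)/def2-SVP in the gas phase. The geometry's own method has a reaction energy of 0.1 kcal/mol in electronic energy between the minima at the two ends of the path at B3LYP-D3(BJ)/def2-SVP in the gas phase. The two relaxed molecules show a reaction energy of -3.4 kcal/mol in electronic energy between the separate, relaxed molecules of the two sides at ωB97M-V/def2-TZVP//B3LYP-D3(BJ)/def2-SVP in the gas phase. The blind forecast of -2.0 kcal/mol for the reaction energy in electronic energy between the separate, relaxed molecules of the two sides at ωB97M-V/def2-TZVP//B3LYP-D3(BJ)/def2-SVP in the gas phase came out 1.4 kcal/mol too high, which counts as a hit.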